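Which bonds have to be made and broken in `CC[C@]1(C)C[C@@:3]2(C)[N:4]=[N:2][C@@H:1]1[N:6]=[N:8]2>>CC[C@]1(C)C[C:3](C)=[N:4][N:2]=[CH:1]1.[N:6]#[N:8]`? Two bonds break, C3-N8 and N6-C1. No bond forms between atoms that were apart in the reactant. Every other change is a change of order between atoms that are already joined.

What holds these atoms in the reactant `CC[C@]1(C)C[C@:3]2(C)[N:8]=[N:6][C@H:1]1[N:2]=[N:4]2`? It is a bicyclic cage with C1 and C3 as its bridgeheads. C3 bears a methyl group and C1 bears a hydrogen. Three bridges of two atoms each join them. One bridge is N2 and N4, joined by a double bond. One is N6 and N8, also joined by a double bond. The third is a carbon bridge: a methylene group on C3 and, on C1, a quaternary carbon with a methyl and an ethyl group. Any two bridges with the bridgeheads make a six-membered ring.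

What leaves? The bridge of N6 and N8 is cut at both ends and departs as dinitrogen, `[N:6]#[N:8]`. N8-N6 rises from the double bond of the cage to a triple bond.

What remains? The other two bridges stay, and C1 and C3 now close one six-membered ring, `CC[C@@]1(C)[CH:1]=[N:2][N:4]=[C:3](C)C1`. It runs through C1, N2, N4, C3, the methylene carbon and the quaternary carbon. C3-N4 rises to a double bond, and C1-N2 rises to a double bond. N2-N4 drops to a single bond.

How do the bridgeheads change? C3 has four neighbours in the reactant and three in the ring product, and the same count holds for C1. The methyl group on C3 and the hydrogen on C1 stay where they are. No drawn species carries a formal charge.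

Energies are electronic, at B3LYP-D3(BJ)/def2-SVP; the barrier is counted from the minimum at the reactant end of the path; each number in a solvent rests on single points at the gas-phase geometries and is set against the gas phase; 0.5 kcal/mol or less counts as about the same.

The calculation finds a barrier of 9.9 kcal/mol in the gas phase.

In acetonitrile the barrier moves 0.0 (conductor-like model) and up 0.3 (SMD), in toluene up 0.1 and up 0.2, in kcal/mol: all four lie within 0.5 and count as about the same as in the gas phase.

Charges are IAO charges.

The labelled atoms are the bridgehead carbons C1 and C3, N2 and N4 of the bridge that stays, and N6 and N8 of the bridge that departs; C3-N8 and N6-C1 break at them, and C3-N4, N8-N6, C1-N2 and N2-N4 change their order.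

The labelled atoms bear about as much charge, whatever its sign, at the transition state as at the reactant end of the path: within 0.10 e.

Of every 100 of the 8,461 steps computed alike whose labelled atoms bear about as much charge, signs aside, at the transition state, within 0.10 e, acetonitrile in the conductor-like model lowers the barrier in 54, leaves it about the same in 33 and raises it in 13: this step is one of the 33 with about the same barrier; in SMD acetonitrile leaves this step's barrier about the same.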